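`C[NH:4][C@@H:5]1[C@H:6]([CH3:8])[O:1][C@@H:9]([O:3]CC#Cc2c(-c3ccccc3)sc3ccccc23)[CH2:2][CH2:7]1`

A: Which rings does this molecule hold, and how are they joined?

B: It holds a tetrahydropyran, a benzothiophene and a phenyl ring. The phenyl ring hangs by a single bond from the thiophene carbon beside sulfur, and the next thiophene carbon carries an alkyne. The far end of that alkyne runs through a methylene to O3, which sits on the acetal carbon C9 of the tetrahydropyran. Here is the drawing: `C[NH:4][C@@H:5]1[C@H:6]([CH3:8])[O:1][C@@H:9]([O:3]CC#Cc2c(-c3ccccc3)sc3ccccc23)[CH2:2][CH2:7]1`

A: What moves?

B: The motion is a tetrahydropyran ring moving out of its chair.

A: Which way do its substituents point at the outset?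

B: N4 on C5 is axial, C8 on C6 is equatorial and O3 on C9 is axial in the starting chair. The path starts from this chair, which need not be the lower one.

A: Where do the numbers come from?

B: Both geometries and energies were taken from a neural network potential named OrbMol v2.

A: The forecaster had only the drawing and the motion. Tell me that reasoning.

B: The forecaster began from the ordinary tetrahydropyran picture of a chair climbing to a half-chair-like saddle and settling in a twist-boat, then adjusted for the substituents. At the acetal carbon C9, the axial O3 enjoyed full overlap between a ring oxygen lone pair and the exocyclic carbon-oxygen antibonding orbital, and twisting around O1 and C9 seemed likely to weaken it, pushing both barrier and end point up a little. The axial N4 on C5 pulled the other way, as leaving the chair relieved mild contact with the axial hydrogen on C2, though the amine was small and the relief modest. The equatorial C8 on C6 sat gauche to N4, and the forecaster judged that eclipsing around C5-C6 during passage added a little to the barrier. N4 and O3 lay on opposite faces, which made a new internal hydrogen bond in the twist-boat look unlikely. The long tail was taken as a spectator, with only small dispersion changes. The forecaster therefore settled on a barrier and an end point only a little off the baseline values.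

A: What path did the calculation find?

B: The two minima are a chair and a twist-boat. The total pucker of the ring is 0.57 Å in the chair, 0.59 Å at the top and 0.77 Å in the twist-boat.

A: What does that path cost?

B: The zero is the first minimum, in gas-phase electronic energy. The ring makes a climb of 9.1 kcal/mol to the saddle point. One starting conformer underlies the barrier. The second minimum sits 4.8 kcal/mol above the first. The twist-boat then has a return barrier of 4.3 kcal/mol.

A: How did the forecast do?

B: The forecast of 10.0 kcal/mol for the barrier ended up 0.9 kcal/mol too high. The guess for the end minus the start, 5.5 kcal/mol, lay 0.7 kcal/mol too high.

A: What stands behind those values?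

B: The potential mimics ωB97M-V in def2-TZVPD.

A: What lies past the twist-boat?

B: The opposite chair lies beyond this step and was not computed.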